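What did the forecaster have in hand? Only the drawn structures, the list of bonds that change, and the question. No energy, no distance and no bond order from any calculation was available to it.

The drawn reactant is `N[C:1](=O)[O:4]/[CH:7]=[CH:9]/O` and the drawn product is `N[C:1](=O)[C@@H:9](O)[CH:7]=[O:4]`. In the reactant the carbamoyl carbon C1 is bonded to the oxygen O4, which is bonded to C7, and C7 is doubly bonded to C9, the carbon that bears the hydroxyl group. In the product C1 sits on C9, and O4 has become the oxygen of an aldehyde at C7. So C1-C9 forms and C1-O4 breaks, while C7-C9 drops to a single bond and O4-C7 rises to a double bond. The reacting atoms C1, O4, C7 and C9 close a ring of four atoms at the transition state.

From these structures the forecaster reasoned that the migration across the chain from O4 to C9 should be a geometrically awkward shift and therefore costly. It reasoned that a carbonyl carbon could use an orthogonal set of orbitals, which should bring the cost below that of an alkyl shift of the same kind. The forecaster thought the amino group on C1 would make that carbon less electrophilic, and it mistakenly thought the hydroxyl group on C9 would make the enol terminus strongly nucleophilic, whereas that group pushes π density onto C7 rather than C9. Its guess for the barrier was expected to balance these effects. For the geometry the forecaster pictured a tight four-centre arrangement, so that both partial bonds should be long and comparable. The forecaster assumed that forming and breaking would each be about equally advanced, so that the transition state should lie centrally.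

What has to be known before anything else? Where the two bonds stand at the saddle point. The breaking bond comes under scrutiny at once, with C1-O4 measuring 1.37 Å at the reactant end of the path as its starting value. The optimised saddle point, which carries a single imaginary frequency of 434i cm-1, has C1-O4 measuring 1.95 Å at the transition state. On this distance, the forecast of 1.92 Å for C1-O4 came out 0.03 Å too short, which counts as a hit.

And the new carbon-carbon contact? In the same structure one finds C1-C9 measuring 2.42 Å, against C1-C9 measuring 1.55 Å at the product end of the path. The blind forecast of 2.05 Å for C1-C9 at the transition state came out 0.37 Å too short.

Distances alone do not say how much bonding is there, and for that a convention is needed: charges are IAO charges and bond orders are Wiberg bond orders in the IAO basis, at B3LYP-D3(BJ)/def2-SVP. The saddle point shows a C1-O4 bond order of 0.25 at the transition state and a C1-C9 bond order of 0.12. Converted into progress, C1-O4 has made 76% of its change in bond order, while C1-C9 has made 11% of its change in bond order. Breaking is thus ahead of forming, contrary to the forecaster's guess that they would be about equally advanced. Which of the two carries the motion over the top? In the imaginary mode C1-O4 makes up 87% of the stretching of the two forming and breaking bonds in the imaginary mode. What of the charge on the departing oxygen? The analysis has O4 with a charge of -0.33 e at the reactant end of the path and O4 with a charge of -0.57 e at the transition state. As for the sequence, along the path C1-C9 lags behind C1-O4, and along the path the bonds change in one stage.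

Where on the way from reactant to product does the saddle point then lie? Averaged over both bonds, the two forming and breaking bonds have made 44% of their change in bond order on average at the transition state. Concerning that position: the blind forecast that the transition state would be central holds: this is a central transition state.

Only now comes the question of height, and an energy needs its terms fixed: barriers are counted from the minimum at the reactant end of the path; unless something else is named they are given in electronic energy, in the gas phase, at ωB97M-V/def2-TZVP//B3LYP-D3(BJ)/def2-SVP. The step ends with a -10.0 kcal/mol reaction energy in electronic energy between the minima at the two ends of the path at ωB97M-V/def2-TZVP//B3LYP-D3(BJ)/def2-SVP in the gas phase. How high is the climb? The calculation finds a 68.6 kcal/mol barrier in electronic energy above the minimum at the reactant end of the path at ωB97M-V/def2-TZVP//B3LYP-D3(BJ)/def2-SVP in the gas phase. Set against this number, the blind forecast of 38.0 kcal/mol for the barrier in electronic energy above the minimum at the reactant end of the path at ωB97M-V/def2-TZVP//B3LYP-D3(BJ)/def2-SVP in the gas phase came out 30.6 kcal/mol too low.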